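The exam question is this: how high is the barrier of the step `C[Si](C)(C)/[C:5](=[C:9](\C)[N-:6][N+:4]#[C:1]C)[CH3:10]>>C[Si](C)(C)[C:5](/[C:9](C)=[N:6]\[N:4]=[CH:1]\C)=[CH2:10]`, and how far does that number differ from level to level?

In the reactant, C5 carries a trimethylsilyl group and the methyl carbon C10, and it is doubly bonded to C9. C9 carries a methyl group and N6, which bears the formal negative charge. N6 is joined to N4, which bears the formal positive charge, and N4 is triply bonded to C1, which carries a methyl group too. H10 sits on C10. Reading across to the product, H10-C1 forms and H10-C10 breaks. C10-C5 rises to a double bond, C9-N6 rises to a double bond, and C5-C9 drops to a single bond. N4-C1, triple in the reactant, is drawn double in the product, and the product carries no formal charges.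

The step drawn here, read from left to right, is a [1,6] shift of hydrogen from a methyl group, cis to the dipole on the far carbon of the vinyl group, to the nitrile carbon of an N-vinyl nitrile imine, giving an azine. This shift is one of two rival steps of this nitrile imine, and this calculation does not show it to beat the other, ring closure to a 4H-pyrazole.

The saddle point and the minima on both sides were optimised at B3LYP-D3(BJ)/def2-SVP; M06-2X/6-31G(d) and M06-2X/def2-TZVP are single points on those geometries. Two questions are open: which way and by how much does each single-point level shift the barrier, and what is the barrier at each level?

For the energies in this answer, unless something else is named, barriers are counted from the reactant at its lowest located minimum and given in electronic energy, in the gas phase, at B3LYP-D3(BJ)/def2-SVP. The first single point comes in here: set against B3LYP-D3(BJ)/def2-SVP, M06-2X/6-31G(d)//B3LYP-D3(BJ)/def2-SVP raises the barrier, counted from the reactant at its lowest located minimum, by 1.7 kcal/mol; both barriers are in electronic energy in the gas phase. For the second single point, set against B3LYP-D3(BJ)/def2-SVP, M06-2X/def2-TZVP//B3LYP-D3(BJ)/def2-SVP raises the barrier, counted from the reactant at its lowest located minimum, by 3.3 kcal/mol; both barriers are in electronic energy in the gas phase.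

As for the height of the saddle point itself, keeping the structures of the saddle point and of the minima on both sides as B3LYP-D3(BJ)/def2-SVP gave them, the barrier in electronic energy above the reactant at its lowest located minimum in the gas phase is 22.6 kcal/mol at B3LYP-D3(BJ)/def2-SVP, 24.3 kcal/mol at M06-2X/6-31G(d) and 25.9 kcal/mol at M06-2X/def2-TZVP.

And what separates the product from the reactant at the three levels? The step as a whole comes out with a reaction energy that comes to -23.5 kcal/mol between the reactant and the product, each at its lowest located minimum, in electronic energy at B3LYP-D3(BJ)/def2-SVP in the gas phase. The first single point has a reaction energy that comes to -28.5 kcal/mol between the reactant and the product, each at its lowest located minimum, in electronic energy at M06-2X/6-31G(d)//B3LYP-D3(BJ)/def2-SVP in the gas phase. The second single point brings a reaction energy that comes to -27.4 kcal/mol between the reactant and the product, each at its lowest located minimum, in electronic energy at M06-2X/def2-TZVP//B3LYP-D3(BJ)/def2-SVP in the gas phase.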